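What could the forecaster see, and what could it not? It had the structures, the bonds that change, the level and the medium; it had no number from the calculation. The reaction as drawn is `CC(SC[C@@H]1C(N(CCC1)[C@H](CCC)[C@@](OCC(F)(F)F)([O-:2])[NH+:3]1CCCC1)=O)=O.c1cc[c:4](=[O:6])[nH:5]c1>>[OH:2][C@@](OCC(F)(F)F)([N:3]1CCCC1)[C@H](N1C([C@H](CCC1)CSC(C)=O)=O)CCC.[OH:6][c:4]1[n:5]cccc1`. The step is a proton relay through 2-pyridone which converts a zwitterionic tetrahedral adduct into the neutral form.

What can be read off the drawing? The substrate carries a negative charge on O2 and a positive charge on N3, and both atoms sit on one carbon. N3 bears H3. The pyridone bears H5 on N5, and O6 is its carbonyl oxygen on C4. Two bonds form, O2-H5 and H3-O6, and two break, N3-H3 and N5-H5. O6-C4 turns into a single bond. In the products O2 bears the former H5, O6 bears the former H3, and neither molecule carries a formal charge. Two things remain to be known: how high the barrier stands, and where H5 sits at the transition state.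

The forecaster reasoned that separated charges should be very costly in the gas phase and that collapsing them would release a great deal of energy. It judged O2 a strong base and the ammonium at N3 a strong acid. The forecaster expected both hydrogens to lie partly displaced toward O2 and O6 in the reactants. It concluded that mainly a rearrangement of heavy atoms should remain to be paid for in the barrier. The forecaster reasoned that the strong basicity of O2 should pull H5 across. It pictured H5 close to the centre between N5 and O2 at the saddle.

What kind of numbers can test this? A neural network potential named OrbMol v2 produced both geometries and energies. Barriers start from the minimum at the start of the path, in gas-phase electronic energy; at the reactant end the molecules lie together as one complex.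

How high, then, is the barrier? The calculation finds a barrier of 5.7 kcal/mol. The blind forecast of 3.0 kcal/mol for the barrier proved 2.7 kcal/mol too low. The balance of the step comes out as a reaction energy of -0.6 kcal/mol, between the two end minima, the products lying together as one complex. At this level, and between those minima, the step releases less energy than the forecaster expected. The barrier counts from a single arrangement and conformer of the partners, and a lower one may exist.

Now the geometry, and H3 comes up for inspection. What has to be known is how far it stands from N3 and from O6. For the bond to N3, the computation shows N3-H3 measuring 1.04 Å at the start of the path and N3-H3 at 1.12 Å in the transition state. For the contact with O6, it has H3-O6 measuring 1.43 Å at the transition state and H3-O6 at 1.00 Å at the product end.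

Distances alone leave open how much bonding each one carries. Bond orders are of Wiberg's kind, from GFN2-xTB. H3 carries a bond order of 0.65 for N3-H3 in the transition structure and a bond order of 0.23 for H3-O6. The carbonyl group of the pyridone shows a bond order of 1.38 for O6-C4. H5 carries a bond order of 0.34 for N5-H5 and a bond order of 0.53 for O2-H5.

That leaves the two distances around H5. On the nitrogen side stand N5-H5 at 1.05 Å at the reactant end of the path and N5-H5 at 1.37 Å at the transition state. The forecast of 1.22 Å for N5-H5 was 0.15 Å too short. On the oxygen side stand O2-H5 at 0.99 Å at the path's end and O2-H5 at 1.14 Å at the saddle. The forecast of 1.28 Å for O2-H5 was 0.14 Å too long. The potential imitates ωB97M-V with def2-TZVPD. One shift fitted to DFT on similar steps lowered the energy of the saddle point by three tenths of a kcal/mol. Zero-point energy is missing from the electronic energies, and a hydrogen moves in this step.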